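Which bonds have to be made and broken in `N#CC[N:8]=[N+:6]=[N-:7].N#CC[CH:1]=[CH2:3]>>N#CC[N:8]1[N:6]=[N:7][C@@H:1](CC#N)[CH2:3]1`? Two bonds form: N8-C3 and N7-C1, both in the same step. No atom leaves either partner, and no bond breaks outright. N8-N6 drops to a single bond, and C3-C1 drops to a single bond. N6-N7 is drawn as a double bond on both sides of the arrow.

Who are the two partners? The azide is a chain of three nitrogens: N8 carries the cyanomethyl group, N6 stands in the centre with a formal plus charge, and N7 is the terminal nitrogen with a formal minus charge. The alkene has two carbons: C1 bears a second cyanomethyl group and one hydrogen, and C3 is a methylene end. Both cyano groups stay as drawn, and none of their bonds stands among those that change.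

Which end meets which? Each partner offers two ends, so two pairings are open. The reaction as drawn takes one of them: the substituted nitrogen N8 meets the methylene end C3, and the terminal nitrogen N7 meets C1, the carbon with the substituent.

What does the product look like? It is a ring of five atoms as drawn, running N8, N6, N7, C1, C3 and back to N8. The ring's one double bond is N6-N7, and the formal charges of the azide are gone. C1 has become a stereocentre, with N7, C3, the cyanomethyl group and a hydrogen around it, and the product is drawn with one configuration there.

What lies between the two sides? At the saddle point the reacting atoms N8, N6, N7, C1 and C3 form a ring of five atoms. How high is the barrier of this step?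

Energies are electronic, at B3LYP-D3(BJ)/def2-SVP; the barrier is counted from the complex of the two partners; each number in a solvent rests on single points at the gas-phase geometries and is set against the gas phase; 0.5 kcal/mol or less counts as about the same. The calculation finds a barrier of 19.6 kcal/mol in the gas phase. Acetonitrile lowers the barrier by 1.0 kcal/mol in the conductor-like model and lowers it by 1.6 kcal/mol in SMD. Toluene lowers the barrier by 0.5 kcal/mol in the conductor-like model and lowers it by 0.9 kcal/mol in SMD: the first counts as about the same as in the gas phase. In the conductor-like model the barrier comes out about the same in acetonitrile and in toluene: 0.5 kcal/mol apart.

What of the atoms that react? The charges are IAO charges. The labelled atoms are the azide nitrogens N8, N6 and N7 and the alkene carbons C1 and C3, where N8-C3 and N7-C1 form, N8-N6 drops to a single bond and C3-C1 drops to a single bond. At the transition state the labelled atoms bear 0.27 e less charge, signs aside, than at the reactant end of the path. Take 100 steps computed alike whose labelled atoms bear over 0.10 e less charge, signs aside, at the transition state: acetonitrile in the conductor-like model lowers the barrier in 31 of them, leaves it about the same in 36 and raises it in 33; this step is among the 31 with the lower barrier; in SMD acetonitrile lowers this step's barrier.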